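The drawing `O=c1o[cH:5][cH:4][cH:6][cH:1]1.Fc1c(F)c(F)c([CH:9]=[CH2:7])c(F)c1F>>O=C1O[C@H:5]2[CH:4]=[CH:6][C@@H:1]1[CH2:7][C@H:9]2c1c(F)c(F)c(F)c(F)c1F` calls for two new bonds, C1-C7 and C5-C9. The step drawn here, read from left to right, is a Diels-Alder reaction of a 2-pyrone with an alkene. The pyrone, `O=c1[cH:1][cH:6][cH:4][cH:5]o1`, is a six-membered ring: a ring oxygen, a carbonyl carbon bonded to that oxygen, which makes the ring a cyclic ester, and four ring carbons that each carry one hydrogen. Going round from the ring oxygen, those four are C5, C4, C6 and C1. The two reacting ends of the ring have different neighbours: C5 is bonded to the ring oxygen, C1 to the carbonyl carbon. Drawn with localised double bonds, the ring has double bonds at C4-C5 and C1-C6, with the single bond C4-C6 between them. The alkene, `[CH2:7]=[CH:9]c1c(F)c(F)c(F)c(F)c1F`, is a vinyl group on a benzene ring whose other five positions all carry fluorine. Its C7 end is a methylene with two hydrogens; its C9 end carries one hydrogen and the fluorinated ring. C7 bonds to C1 and C9 bonds to C5, joining the methylene end to the carbon next to the carbonyl and the ring-bearing end to the carbon next to the ring oxygen. No bond breaks outright, and the ester link stays in place. Four bonds change their order: C4-C5, C1-C6 and C7-C9 each drop to a single bond, and C4-C6 rises to a double bond. New in the product, `O=C1O[C@H:5]2[CH:4]=[CH:6][C@@H:1]1[CH2:7][C@H:9]2c1c(F)c(F)c(F)c(F)c1F`, is a six-membered carbon ring, C1, C7, C9, C5, C4, C6, bridged across C1 and C5 by the ester link. C1 now bears C7 and C5 now bears C9, each keeping its hydrogen, and C1, C5 and C9 are drawn as stereocentres. Geometries from B3LYP-D3(BJ)/def2-SVP; on them electronic energies in the gas phase, barriers from the separated molecules. 15.5 kcal/mol at B3LYP-D3(BJ)/def2-SVP, 20.2 kcal/mol at B3LYP-D3(BJ)/def2-TZVP: this step's barrier moves by +4.7 kcal/mol between the two. In its class, 31 steps computed alike, the same change comes to +4.9 kcal/mol in the median and to between +4.1 kcal/mol and +6.2 kcal/mol in eight of ten: this step lies inside that span. In eight of ten or more of these steps the class's median, added to the barrier at B3LYP-D3(BJ)/def2-SVP, gave the barrier at B3LYP-D3(BJ)/def2-TZVP to within 1.3 kcal/mol: on a next step of the class computed alike allow for that much. Tried on this step: 20.4 kcal/mol expected, 20.2 kcal/mol found at B3LYP-D3(BJ)/def2-TZVP: off by 0.2 kcal/mol, inside the allowance.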